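In the reactant `Fc1c(F)c(F)c([C:9]#[N+:5][N-:3][C:7]2=[C:4]([CH3:2])CCC2)c(F)c1F`, the reacting carbon C9 carries a phenyl ring with five fluorine atoms, and the reacting carbon C2 is a methyl carbon on C4, a ring atom of a cyclopentene. The product is `Fc1c(F)c(F)c(/[CH:9]=[N:5]/[N:3]=[C:7]2/CCC[C:4]2=[CH2:2])c(F)c1F`. As drawn, from left to right, this step is a [1,6] shift of hydrogen from a methyl group, cis to the dipole on the far carbon of the vinyl group, to the nitrile carbon of an N-vinyl nitrile imine, giving an azine. This shift is one of two rival steps of this nitrile imine, and this calculation does not show it to beat the other, ring closure to a 4H-pyrazole. The chain between the two reacting carbons runs from C2 through C4, C7, N3 and N5 to C9. In the reactant, C4 and C7 are the two alkene carbons of the ring, whose remaining three atoms are methylene groups, and C7 also bears N3. N3 carries a formal negative charge and N5 a formal positive charge, and N5 is triply bonded to C9. H2 is one of the three hydrogens on C2. The product is neutral and has no formal charges. Its one new bond to hydrogen is H2-C9, and C9 bears the former H2, the fluorinated ring and N5. The bond that is gone is H2-C2: H2 passes from C2 to C9, and C2 keeps two hydrogens as the end carbon of a methylene group outside the ring. C2-C4 rises to a double bond. C4-C7 drops to a single bond. C7-N3 rises to a double bond. N5-C9, triple on the reactant side, is double on the product side. The ring of the product holds no double bond between ring atoms; C4 and C7 each bear one to an atom outside the ring. Electronic energies in the gas phase are used throughout; reaction energies are differences between the reactant and the product, each at its lowest located minimum; one set of geometries, optimised at B3LYP-D3(BJ)/def2-SVP, serves both levels. This step's reaction energy is -19.7 kcal/mol at B3LYP-D3(BJ)/def2-SVP and -20.8 kcal/mol at B3LYP-D3(BJ)/def2-TZVP: a shift of -1.1 kcal/mol. Over 99 counted steps of this class, the same change of level shifts the reaction energy by -1.4 kcal/mol in the median, by -1.9 kcal/mol to -0.7 kcal/mol in eight of ten; this step is among those counted and lies inside that span. As to a further step of the class, its reaction energy at B3LYP-D3(BJ)/def2-SVP less 1.4 kcal/mol stands for the one at B3LYP-D3(BJ)/def2-TZVP, with a margin of 0.7 kcal/mol, that span's farthest reach from its median; what the margin covers is the shift's spread among the counted steps, not the error of either level. Worked on this step, -19.7 kcal/mol less 1.4 kcal/mol makes -21.1 kcal/mol; the value computed at B3LYP-D3(BJ)/def2-TZVP is -20.8 kcal/mol; the difference, 0.3 kcal/mol, is inside the margin; if the 1.4 kcal/mol is left out, the gap comes to 1.1 kcal/mol.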